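The groups around the reacting atoms can be read straight off the drawing: `O=c1o[cH:6][cH:5][cH:2][cH:7]1.CC(C)/[CH:1]=[CH:8]/C>>CC(C)[C@@H:1]1[C@H:7]2C(=O)O[C@H:6]([CH:5]=[CH:2]2)[C@H:8]1C`. In the ring of the left-hand partner, C7 is bonded to the carbonyl carbon and C6 to the ring oxygen. On the alkene, C1 carries an isopropyl group and C8 a methyl group. Two bonds form, C7-C1 and C6-C8. C2-C5 rises to a double bond, and C1-C8, C2-C7 and C5-C6 drop to single bonds.

As drawn, from left to right, this step is a Diels-Alder reaction of a 2-pyrone with an alkene.

The forecaster reasoned that the conjugation of the ring with its oxygen and carbonyl would have to be paid for, both on the climb and in the product. The forecaster thought an alkene with only alkyl groups would give no strong electronic push or pull. The isopropyl group should get in the way as C1 and C8 approach the ends of the diene unit, which would add to the barrier. The forecaster expected a downhill reaction because two pi bonds would be traded for two sigma bonds. It expected the lost delocalization and the bridged framework to trim that gain.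

Barriers are counted from the separated molecules; unless something else is named they are given in electronic energy, in the gas phase, at ωB97M-V/def2-TZVP//B3LYP-D3(BJ)/def2-SVP. The calculation finds a barrier of 22.3 kcal/mol in electronic energy above the separated molecules at ωB97M-V/def2-TZVP//B3LYP-D3(BJ)/def2-SVP in the gas phase. For the climb itself, the blind forecast of 28.0 kcal/mol for the barrier in electronic energy above the separated molecules at ωB97M-V/def2-TZVP//B3LYP-D3(BJ)/def2-SVP in the gas phase was 5.7 kcal/mol too high.

Zero-point energy is the vibrational energy that every molecule keeps even in its lowest state. With that term included, the step has a barrier of 24.0 kcal/mol in electronic energy with zero-point energy above the separated molecules at ωB97M-V/def2-TZVP//B3LYP-D3(BJ)/def2-SVP in the gas phase. Next comes a barrier of 23.2 kcal/mol in enthalpy above the separated molecules at ωB97M-V/def2-TZVP//B3LYP-D3(BJ)/def2-SVP in the gas phase. After that stands a barrier of 37.9 kcal/mol in free energy (harmonic, 1 atm) above the separated molecules at ωB97M-V/def2-TZVP//B3LYP-D3(BJ)/def2-SVP in the gas phase. The treatment of the low modes leads to a barrier of 38.3 kcal/mol in free energy (low modes after Grimme, 1 atm) above the separated molecules at ωB97M-V/def2-TZVP//B3LYP-D3(BJ)/def2-SVP in the gas phase. The other standard state leaves the harmonic treatment with a barrier of 36.0 kcal/mol in free energy (harmonic, 1 M) above the separated molecules at ωB97M-V/def2-TZVP//B3LYP-D3(BJ)/def2-SVP in the gas phase. The low-mode treatment then ends at a barrier of 36.4 kcal/mol in free energy (low modes after Grimme, 1 M) above the separated molecules at ωB97M-V/def2-TZVP//B3LYP-D3(BJ)/def2-SVP in the gas phase.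

How far does the barrier move with the method? With the saddle point and the minima on both sides kept as optimised at B3LYP-D3(BJ)/def2-SVP, the barrier in electronic energy above the separated molecules in the gas phase comes to 18.3 kcal/mol at B3LYP-D3(BJ)/def2-SVP, 22.4 kcal/mol at B3LYP-D3(BJ)/def2-TZVP, 22.7 kcal/mol at ωB97X-D/6-311+G(d,p), 21.1 kcal/mol at ωB97X-D/def2-SVP and 22.3 kcal/mol at ωB97M-V/def2-TZVP. Taking these one at a time, in electronic energy in the gas phase, the change from B3LYP-D3(BJ)/def2-SVP to B3LYP-D3(BJ)/def2-TZVP//B3LYP-D3(BJ)/def2-SVP raises the barrier, counted from the separated molecules, by 4.1 kcal/mol. Likewise, in electronic energy in the gas phase, the change from B3LYP-D3(BJ)/def2-SVP to ωB97X-D/def2-SVP//B3LYP-D3(BJ)/def2-SVP raises the barrier, counted from the separated molecules, by 2.8 kcal/mol. For the remaining method, in electronic energy in the gas phase, the change from B3LYP-D3(BJ)/def2-SVP to ωB97X-D/6-311+G(d,p)//B3LYP-D3(BJ)/def2-SVP raises the barrier, counted from the separated molecules, by 4.4 kcal/mol.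

Now to where the step leads. The step closes with a reaction energy in electronic energy between the minima at the two ends of the path at B3LYP-D3(BJ)/def2-SVP in the gas phase that comes to -19.2 kcal/mol. It also has a reaction energy in electronic energy between the minima at the two ends of the path at ωB97M-V/def2-TZVP//B3LYP-D3(BJ)/def2-SVP in the gas phase that comes to -26.2 kcal/mol. The calculation adds a reaction energy in electronic energy between the separate, relaxed molecules of the two sides at ωB97M-V/def2-TZVP//B3LYP-D3(BJ)/def2-SVP in the gas phase that comes to -30.5 kcal/mol. The blind forecast of -18.0 kcal/mol for the reaction energy in electronic energy between the separate, relaxed molecules of the two sides at ωB97M-V/def2-TZVP//B3LYP-D3(BJ)/def2-SVP in the gas phase was 12.5 kcal/mol too high.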